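Look at the two drawings before anything else. You have a diene, `[CH2:3]=[CH:2]/[CH:4]=[CH:7]/C(F)(F)F` in one member and `[CH2:3]=[CH:2]/[CH:4]=[CH:7]/C` in the other, and in both members the same chlorobenzoquinone, `O=C1[CH:1]=[CH:9]C(=O)C(Cl)=C1`. The diene chain runs C3, C2, C4, C7, and the quinone offers its C1 and C9. Which groups sit on the reacting atoms? The chlorine sits on neither C1 nor C9; it stands on another ring carbon. One group differs between the members: C7 carries a trifluoromethyl group in one and a methyl group in the other. You are therefore changing a group on an atom that gains a bond. C7-C9 forms at that atom, and C3-C1 forms at the other end of the diene. C3-C2, C4-C7 and C1-C9 each drop to a single bond, and C2-C4 rises to a double bond. At the transition state the reacting atoms form a ring of six atoms, endo in both members.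

What would you expect from that one change? The forecaster reasoned that a methyl group on C7 should push electron density into the diene and raise its occupied orbital. That should narrow the gap to the empty orbital of the quinone. The trifluoromethyl group was expected to do the opposite and widen that gap. The forecaster concluded that the methyl member would have the lower barrier. The forecaster judged that the difference would be the one typical of switching a diene from donor to acceptor substitution.

Energies are given in electronic energy at ωB97M-V/def2-TZVP//B3LYP-D3(BJ)/def2-SVP in the gas phase, unless something else is named, and a barrier is counted from the separated molecules. On the direction, the blind forecast that the methyl member would have the lower barrier holds: the barrier in electronic energy above the separated molecules at ωB97M-V/def2-TZVP//B3LYP-D3(BJ)/def2-SVP in the gas phase for the methyl member, 10.7 kcal/mol, is lower than that for the trifluoromethyl member, 15.6 kcal/mol. The blind forecast of 4.0 kcal/mol for the gap by which the methyl member would lie below the other, both barriers taken in electronic energy above the separated molecules at ωB97M-V/def2-TZVP//B3LYP-D3(BJ)/def2-SVP in the gas phase, came out 0.9 kcal/mol too small, which counts as a hit. The barrier in electronic energy above the separated molecules at ωB97M-V/def2-TZVP//B3LYP-D3(BJ)/def2-SVP in the gas phase of the trifluoromethyl member lies 4.9 kcal/mol above that of the methyl member.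

Now look at each transition state in turn. Charges are IAO charges and bond orders are Wiberg bond orders in the IAO basis, at B3LYP-D3(BJ)/def2-SVP. What happens at the carbon that carries the group? There, the charge on C7 at the transition state of the methyl member, -0.06 e, is more positive than that at the transition state of the trifluoromethyl member, -0.16 e. And its partner across the forming bond? On the quinone side, the charge on C9 at the transition state of the methyl member, -0.20 e, is more negative than that at the transition state of the trifluoromethyl member, -0.17 e. What about the other end of the diene, and the progress of the two new bonds? The two members are about the same in the mean share of their change in bond order that the two forming bonds have made, the charge on C3 and the charge on C1, all at the transition state.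

How evenly do the two forming bonds change? The synchronicity at the transition state of the methyl member, 0.67, is smaller than that at the transition state of the trifluoromethyl member, 0.92. At the transition state of the methyl member, C7-C9 is less advanced than C3-C1. And where on the path do the two saddle points stand? The transition state is early in both members.

Where does the step end? The reaction energy in electronic energy between the separate, relaxed molecules of the two sides at ωB97M-V/def2-TZVP//B3LYP-D3(BJ)/def2-SVP in the gas phase for the methyl member, -42.3 kcal/mol, and that for the trifluoromethyl member, -42.3 kcal/mol, are about the same. Finally, you can hold the first pair of barriers beside a second pair, where the barrier in electronic energy above the separated molecules at B3LYP-D3(BJ)/def2-SVP in the gas phase for the trifluoromethyl member, 7.9 kcal/mol, is higher than that for the methyl member, 3.1 kcal/mol.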